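What sits on the reacting atoms? The step as drawn is `Fc1ccc([N:7]=[N+:1]=[N-:3])cc1.C[C:9]#[C:4]c1ccco1>>C[c:9]1[n:3][n:1][n:7](-c2ccc(F)cc2)[c:4]1-c1ccco1`. N7 carries the fluorophenyl ring. C4 carries the furyl ring and C9 carries the methyl group. N3 is the end nitrogen of the azide and bears no group at all. N7-C4 forms and N3-C9 forms, and these are the two new bonds. The product contains a five-membered ring with three nitrogens in a row.

As drawn, from left to right, this step is a 1,3-dipolar cycloaddition of an azide to an alkyne.

What could be foretold from these structures alone? The forecaster judged both partners to be unactivated. The forecaster thought the fluorine would perturb the azide only modestly. It expected the furyl ring to raise the occupied orbitals of the alkyne somewhat. It reasoned that an internal alkyne should react sluggishly because both new bonds must form at substituted carbons. The furyl ring beside the fluorophenyl ring should add a further cost at the transition state. For the overall change, the forecaster reasoned that trading the triple bond and the cumulated azide for two new bonds and a new ring should be strongly exothermic.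

Before any number can be weighed, what exactly is being counted? Energies are given in electronic energy at ωB97M-V/def2-TZVP//B3LYP-D3(BJ)/def2-SVP in the gas phase and a barrier is counted from the separated molecules, unless something else is named.

How high is the saddle point, then? The calculation finds a barrier that comes to 19.8 kcal/mol in electronic energy above the separated molecules at ωB97M-V/def2-TZVP//B3LYP-D3(BJ)/def2-SVP in the gas phase. For this climb, the blind forecast of 28.0 kcal/mol for the barrier in electronic energy above the separated molecules at ωB97M-V/def2-TZVP//B3LYP-D3(BJ)/def2-SVP in the gas phase came out 8.2 kcal/mol too high.

But is bare electronic energy the right thing to ask about? With zero-point energy, the count reaches a barrier that comes to 20.4 kcal/mol in electronic energy with zero-point energy above the separated molecules at ωB97M-V/def2-TZVP//B3LYP-D3(BJ)/def2-SVP in the gas phase. Enthalpy comes next, with a barrier that comes to 20.1 kcal/mol in enthalpy above the separated molecules at ωB97M-V/def2-TZVP//B3LYP-D3(BJ)/def2-SVP in the gas phase. The harmonic free energy brings a barrier that comes to 33.7 kcal/mol in free energy (harmonic, 1 atm) above the separated molecules at ωB97M-V/def2-TZVP//B3LYP-D3(BJ)/def2-SVP in the gas phase.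

Can the softest vibrations be trusted as harmonic? The treatment of low modes after Grimme gives each vibration an entropy between that of a harmonic oscillator and that of a free rotor, the softer the vibration the closer to the rotor, while zero-point energy and enthalpy stay harmonic. This treatment yields a barrier that comes to 34.5 kcal/mol in free energy (low modes after Grimme, 1 atm) above the separated molecules at ωB97M-V/def2-TZVP//B3LYP-D3(BJ)/def2-SVP in the gas phase.

What of the standard state? The change of standard state brings a barrier that comes to 31.8 kcal/mol in free energy (harmonic, 1 M) above the separated molecules at ωB97M-V/def2-TZVP//B3LYP-D3(BJ)/def2-SVP in the gas phase. Low modes on that same standard state bring a barrier that comes to 32.6 kcal/mol in free energy (low modes after Grimme, 1 M) above the separated molecules at ωB97M-V/def2-TZVP//B3LYP-D3(BJ)/def2-SVP in the gas phase.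

Must the count begin from the separated molecules? The two partners also form a complex, and this minimum at the reactant end of the path offers another zero. From there the calculation has a barrier that comes to 26.7 kcal/mol in electronic energy above the complex of the two partners at ωB97M-V/def2-TZVP//B3LYP-D3(BJ)/def2-SVP in the gas phase. The same zero in free energy brings a barrier that comes to 27.7 kcal/mol in free energy (low modes after Grimme, 1 atm) above the complex of the two partners at ωB97M-V/def2-TZVP//B3LYP-D3(BJ)/def2-SVP in the gas phase. How far apart do the two zeros lie? Counted from the complex of the two partners the barrier in electronic energy at B3LYP-D3(BJ)/def2-SVP in the gas phase is 8.9 kcal/mol higher than counted from the separated molecules. Keep basis-set superposition in mind: with a double-zeta basis, partners that sit close use each other's basis functions, so the complex and the saddle point both come out a few kcal/mol too low relative to the separated molecules.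

Where does the step lead? The two minima show a reaction energy of -59.6 kcal/mol in electronic energy between the minima at the two ends of the path at B3LYP-D3(BJ)/def2-SVP in the gas phase. The path ends on a reaction energy of -63.6 kcal/mol in electronic energy between the minima at the two ends of the path at ωB97M-V/def2-TZVP//B3LYP-D3(BJ)/def2-SVP in the gas phase. The separated molecules give a reaction energy of -70.2 kcal/mol in electronic energy between the separate, relaxed molecules of the two sides at ωB97M-V/def2-TZVP//B3LYP-D3(BJ)/def2-SVP in the gas phase. The blind forecast of -55.0 kcal/mol for the reaction energy in electronic energy between the separate, relaxed molecules of the two sides at ωB97M-V/def2-TZVP//B3LYP-D3(BJ)/def2-SVP in the gas phase came out 15.2 kcal/mol too high.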